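`c1cc(-c2nc(on2)CSc2nc(CC)[c:8]c(n2)OC[CH:5]=[CH2:9])cc(F)c1Cl`

What does it cost the ring carbon C8 to bond to its own side chain? The structures come first: `c1cc(-c2nc(on2)CSc2nc(CC)[c:8]c(n2)OC[CH:5]=[CH2:9])cc(F)c1Cl>>[c:8]12c(nc(SCc3nc(no3)-c3cc(c(Cl)cc3)F)nc1CC)OC[CH:5][CH2:9]2`. In kind, the step is a closure of a six-membered ring by an aryl radical at an allyl group.

What has to change? C9-C8 is the new bond, and C9-C5 falls to a single bond. The product has a new six-membered ring, and that ring contains the ether oxygen. Which groups stand around the reacting atoms? C8 lies between the ring carbon bearing the ethyl group and the ring carbon bearing the oxygen of the allyl group. C9 is the terminal methylene of that allyl group, and C5 is bonded to C9 and to the methylene next to the oxygen. In the product, C5 is drawn as the radical centre. The sulfur substituent stands on the ring carbon between the two ring nitrogens.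

What does the double bond look like before C8 touches it? The computation yields C9-C5 measuring 1.32 Å at the path's reactant end. How close do C9 and C8 have to come at the transition state, and what has happened to the C9-C5 length there? The optimised structure shows C9-C8 measuring 2.31 Å at the transition state, beside C9-C5 at 1.35 Å in the transition structure. And what do these two bonds look like in the finished ring? The product has a C9-C8 separation of 1.51 Å at the path's product end, beside C9-C5 measuring 1.48 Å at the path's product end.

A distance alone names no energy, and the energy has to be asked for separately. The origin of energies and geometries is OrbMol v2, a neural network potential. Now the energies: gas-phase electronic energy is meant, counted from the minimum at the start of the path. How high is the climb? This step has a barrier that comes to 5.9 kcal/mol. Where does the step end? The calculation shows a reaction energy of -39.0 kcal/mol between the path's two minima. The path was traced from one initial conformer. The potential imitates ωB97M-V/def2-TZVPD.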